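I start with the bonds in `F[C:7]([CH:6]=[CH2:8])=[CH2:4].c1cc(C[CH:3]=[O:2])co1>>F[C:7]1=[CH:6][CH2:8][O:2][C@@H:3](Cc2ccoc2)[CH2:4]1`. C4-C3 forms. C8-O2 forms. Nothing breaks outright. C3-O2 drops to a single bond, and C4-C7 and C6-C8 each drop to a single bond. C7-C6 rises to a double bond. I trace the new ring: O2, C3, C4, C7, C6, C8. That is a ring of six atoms.

I check the partners. The diene `[CH2:8]=[CH:6][C:7](=[CH2:4])F` has C4 and C8 at its two ends, and its fluorine stands on C7. The aldehyde `[O:2]=[CH:3]Cc1ccoc1` brings C3 and O2. Its methylene stands on C3 and carries a 3-furyl group. The other aldehyde is `O=CCF`. There the same methylene carries a fluoro group instead. The diene stays untouched.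

So I place the change. It sits on the carbon next to C3. It stands on no atom that gets a new bond, yet it is one atom away from one. Three questions are open. What does the swap do to the barrier? How long are C4-C3 and C8-O2 at each transition state? Where does each reaction end?

I fix the convention now. The setting, unless another is named: electronic energy, ωB97M-V/def2-TZVP//B3LYP-D3(BJ)/def2-SVP, the gas phase, with a barrier measured from the separated molecules. I take the barrier. In the calculation, from the 3-furyl member to the fluoro member the barrier in electronic energy above the separated molecules at ωB97M-V/def2-TZVP//B3LYP-D3(BJ)/def2-SVP in the gas phase goes down by 1.8 kcal/mol, from 22.7 kcal/mol to 20.9 kcal/mol.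

Now I look at each transition state. The reacting atoms form a ring of six atoms, endo. C3 is the reacting atom next to the change. I begin with C4-C3. The optimised structures have C4-C3 measuring 2.04 Å at the transition state of the 3-furyl member, then C4-C3 measuring 2.01 Å at the transition state of the fluoro member. The next bond to ask about is C8-O2. C8-O2 at the transition state of the 3-furyl member, 2.02 Å, is shorter than that bond at the transition state of the fluoro member, 2.08 Å.

Lengths are one measure, and bond orders are another. Bond orders are Wiberg bond orders in the IAO basis, at B3LYP-D3(BJ)/def2-SVP. Which new bond has come further in the fluoro member? At the transition state of the fluoro member, C8-O2 is less advanced than C4-C3. I set the pair side by side. The two members are about the same in the mean share of their change in bond order that the two forming bonds have made and the synchronicity, all at the transition state. Where on the path does each saddle point stand? The transition state is central in both members.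

I go on to the end of the step. The calculation finds that the reaction energy in electronic energy between the separate, relaxed molecules of the two sides at ωB97M-V/def2-TZVP//B3LYP-D3(BJ)/def2-SVP in the gas phase for the 3-furyl member, -27.8 kcal/mol, is higher than that for the fluoro member, -29.5 kcal/mol. I take one more look at the barrier. The barrier in electronic energy above the separated molecules at B3LYP-D3(BJ)/def2-SVP in the gas phase for the fluoro member, 15.1 kcal/mol, is lower than that for the 3-furyl member, 16.7 kcal/mol.

Does the C8-O2 distance at the transition state go along with the barrier here?

In this pair the lower barrier in electronic energy above the separated molecules at ωB97M-V/def2-TZVP//B3LYP-D3(BJ)/def2-SVP in the gas phase goes with the longer C8-O2 distance at the transition state.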